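The question: in the step `O=[N+]([O-])c1ccc(/[CH:2]=[CH:7]/[CH2:6][B:9]2OCCO2)cc1>>O=[N+]([O-])c1ccc([C@@H:2]([CH:7]=[CH2:6])[B:9]2OCCO2)cc1`, which bonds have to be made and broken, and what stands at the reacting atoms on each side? The step drawn here, read from left to right, is a 1,3-borotropic shift of an allylboron compound.

B9-C2 is the bond to be made and B9-C6 the bond to be broken. B9 passes from C6 to C2, the other end of the three-carbon chain C6, C7, C2. On the left, the molecule is a benzene ring with a nitro group at one ring carbon and, para to it, the chain attached through C2. Here C2 is an alkene carbon with one hydrogen, the aryl ring and a double bond to C7, and that double bond is drawn trans. C7 has one hydrogen and a single bond to C6, a methylene carbon that holds B9. B9 has three bonds, two to oxygen and one to carbon. Those two oxygens belong to a five-membered ring, with a two-carbon bridge between them. On the right, the molecule has its boron on the benzylic carbon C2, which now carries four different groups: one hydrogen, the aryl ring, B9 and C7. C2 is drawn with one defined configuration. C7-C2 drops to a single bond and C6-C7 rises to a double bond. C6 is a terminal methylene end with two hydrogens, and C7 keeps one hydrogen between C2 and C6.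

Only the level of the energy changes: the geometries are those of B3LYP-D3(BJ)/def2-SVP; each reaction energy is taken between the reactant and the product, each at its lowest located minimum; the comparison is of electronic energies in the gas phase. From B3LYP/def2-SVP to B3LYP-D3(BJ)/def2-SVP this step's reaction energy goes from 8.5 kcal/mol to 6.4 kcal/mol: a shift of -2.1 kcal/mol. In this class, with 211 steps counted, shifts run from -2.9 kcal/mol to -0.8 kcal/mol in eight cases of ten, with a median of -1.9 kcal/mol; among those counted, this step lies inside that span. For a further step of this class, the estimate of the reaction energy at B3LYP-D3(BJ)/def2-SVP is the value at B3LYP/def2-SVP less 1.9 kcal/mol, give or take 1.1 kcal/mol, as far as that span reaches from the median; what the margin covers is the shift's spread among the counted steps, not the error of either level. This step by the rule: 8.5 kcal/mol less 1.9 kcal/mol comes to 6.6 kcal/mol, where B3LYP-D3(BJ)/def2-SVP gives 6.4 kcal/mol, 0.2 kcal/mol away, inside the margin.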